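Which bonds, named by their atom labels, have to be made and broken in `C[c:6]1[n:5][cH:11][cH:7][n:8][n:2]1.CNC(=O)[CH:4]=[CH2:9]>>CNC(=O)[C@H:4]1[C@@H:7]2[CH:11]=[N:5][C@@:6](C)([N:2]=[N:8]2)[CH2:9]1`?

The step drawn here, read from left to right, is a Diels-Alder reaction of an azine with an alkene.

C6-C9 and C7-C4 are the two new bonds on the product side. No bond breaks. C9-C4, the double bond of the alkene, drops to a single bond.

What are the two molecules on the left? One is a triazine, a six-membered ring of C6, N5, C11, C7, N8 and N2, with three nitrogens among its atoms. The other is an acrylamide, whose alkene is C9-C4.

What stands at the reacting atoms? C6 bears a methyl group and is bonded to N2 and N5. C7 bears one hydrogen and is bonded to N8 and C11. C9 is the methylene end of the alkene. C4 bears one hydrogen and the amide group, whose nitrogen carries a methyl group.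

What is the molecule on the right? It is a bicycle with C6 and C7 as bridgeheads, joined by three bridges of two atoms each: N2-N8, N5-C11 and C9-C4. In it N2-N8 and N5-C11 are drawn double, while C6-N2, C6-N5, N8-C7 and C11-C7 are drawn single.

The energies are electronic, in the gas phase; both levels are run on one set of geometries, from B3LYP-D3(BJ)/def2-SVP; a reaction energy is the difference between the separate, relaxed molecules of the two sides. For this step the calculation gives a reaction energy of -14.8 kcal/mol at B3LYP-D3(BJ)/def2-SVP and of -9.0 kcal/mol at B3LYP-D3(BJ)/def2-TZVP, a shift of +5.8 kcal/mol. Among the 586 steps counted for this class, the median shift is +6.0 kcal/mol and eight of ten fall between +5.1 kcal/mol and +7.5 kcal/mol; this step, one of those counted, lies inside that span. With a further step of this class in hand, the class's rule gives that step's reaction energy at B3LYP-D3(BJ)/def2-TZVP as the one at B3LYP-D3(BJ)/def2-SVP plus 6.0 kcal/mol, usually to within 1.5 kcal/mol, as far as that span reaches from the median; the margin is on the shift between the two levels alone, not on how accurate either level is. Worked on this step, -14.8 kcal/mol plus 6.0 kcal/mol makes -8.8 kcal/mol; the calculation at B3LYP-D3(BJ)/def2-TZVP has -9.0 kcal/mol; the difference, 0.2 kcal/mol, is inside the margin.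

How often such an estimate holds was counted on some computed cases of the class; for further cases it may hold less often.

For steps of this kind the more reliable ωB97M-V/def2-TZVP puts the reaction energy about 10 kcal/mol lower than B3LYP-D3(BJ)/def2-TZVP does, which would make it about -19 kcal/mol for this step.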